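`CCC(=O)[C:6]1=[CH:5][CH:7]=[CH:9][S:3][C:2]1(C)C>>CCC(=O)[C:6](/[CH:5]=[CH:7]\[CH:9]=[S:3])=[C:2](C)C`

`C[C:2]1(C)[S:3][CH:9]=[CH:7][CH:5]=[C:6]1c1ccccc1>>C[C:2](C)=[C:6](c1ccccc1)/[CH:5]=[CH:7]\[CH:9]=[S:3]`

The pair shown is made of two reactions of a single class: from left to right as drawn, a six-electron ring opening of a 2H-thiopyran, in which the bond from sulfur to the saturated ring carbon breaks, to an open-chain thiocarbonyl compound with a cis middle double bond each time.

Same in both reactions: the left-hand side is a six-membered ring of S3, C2, C6, C5, C7 and C9, with two methyl groups on C2, and the right-hand side is an open chain that runs from C2 through C6, C5, C7 and C9 to S3. The propanoyl member and the phenyl member change the same bonds, which I write down once. S3-C2 breaks, the ring is gone on the right-hand side, and no two atoms unbonded on the left-hand side become bonded. C2-C6 rises to a double bond, C5-C7 rises to a double bond, and S3-C9 rises to a double bond, leaving S3 as the thiocarbonyl sulfur at the chain end. C6-C5 drops to a single bond, and C7-C9 drops to a single bond.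

The changed group stands on C6: a propanoyl group, joined through its carbonyl carbon, in the propanoyl member, and a phenyl ring in the phenyl member. On the left-hand side it sits on a ring carbon next to C2, the carbon that loses S3. On the right-hand side it sits on the same atom, now an end of the C2-C6 double bond.

The four reaction energies are electronic energies, computed for the gas phase; which member has the lower, that is the more negative, reaction energy is said only for differences above 1.0 kcal/mol; the structures of reactants and products were optimised once, at B3LYP-D3(BJ)/def2-SVP, and both levels use them; either member's reaction energy is a difference between the reactant and the product, each at its lowest located minimum: right-hand side less left-hand side.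

At B3LYP-D3(BJ)/def2-SVP the propanoyl member shows a reaction energy of 18.3 kcal/mol, the phenyl member one of 15.5 kcal/mol; the phenyl member's reaction energy is the lower of the two, by 2.8 kcal/mol.

At B3LYP-D3(BJ)/def2-TZVP the reaction energy of the propanoyl member is 17.5 kcal/mol and that of the phenyl member 14.2 kcal/mol; the phenyl member's reaction energy is the lower of the two, by 3.3 kcal/mol.

On paper, the phenyl member's reaction forwards and the propanoyl member's backwards add up to an exchange, whose energy is the phenyl member's reaction energy less the propanoyl member's.

The step from B3LYP-D3(BJ)/def2-SVP to B3LYP-D3(BJ)/def2-TZVP changes the reaction energy of the propanoyl member by -0.8 kcal/mol and that of the phenyl member by -1.3 kcal/mol; that takes the difference from -2.8 kcal/mol to -3.3 kcal/mol: a change of 0.5 kcal/mol.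

For this class the count runs over 263 pairs, which draw on 242 reactions: the median sizes are 0.6 kcal/mol for the shift of a reaction energy and 0.4 kcal/mol for the change of a difference; in eight pairs out of ten the change stays at 0.7 kcal/mol or less; for the 222 pairs that can be ranked at B3LYP-D3(BJ)/def2-SVP, the ranking at B3LYP-D3(BJ)/def2-TZVP is the same in 216, reversed in none and too close to call in 6; this pair is part of that count.

For one more pair from the class, take the difference as it stands at B3LYP-D3(BJ)/def2-SVP and use that value at B3LYP-D3(BJ)/def2-TZVP: eight pairs out of ten stay within 0.7 kcal/mol; the lower member stays the lower in 216 of 222 pairs that can be ranked; the 0.4 kcal/mol of a difference compares with 0.6 kcal/mol for a reaction energy on its own: larger, though not double; whether either level is right in itself, these counts do not say.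

Carried over unchanged, this pair's difference would be off by 0.5 kcal/mol, within the 0.7 kcal/mol allowed; at B3LYP-D3(BJ)/def2-SVP as at B3LYP-D3(BJ)/def2-TZVP, the lower reaction energy belongs to the phenyl member.

How often such an estimate holds was counted on some computed cases of the class; for further cases it may hold less often.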